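On seeing `C[C:2]1(O)OC(O)[C:4]1(C)[OH:8]` and `C[C:4](=[O:8])C(O)O[CH:2](C)O`, the forecaster thought of a ring fragmentation joined to a hydrogen shift. The reactant is a four-membered ring made of one oxygen and three carbons. C2 and C4 are neighbours in that ring. C4 carries the hydroxyl group whose oxygen is O8 and whose hydrogen is H8. In the product the ring is open, C4 is a ketone carbon and C2 carries the former H8.

What has to happen can be read off the drawings. C2-C4 breaks, O8-H8 breaks, C2-H8 forms, and C4-O8 rises to a double bond. The reacting atoms O8, C4, C2 and H8 close a ring of four atoms at the transition state.

How costly would this be? The forecaster reasoned that a hydrogen bridging two atoms at a narrow angle would be expensive to move. It reasoned that the carbon-carbon bond should stretch before the new carbonyl group could begin to form. Against that cost, the forecaster argued that opening the small ring would help, and that making a carbon-oxygen double bond out of a hydroxyl group would help as well. The forecaster thought that the two oxygen substituents on C2 could support that carbon as its ring bond lengthened. It expected some further help from the methyl groups. Weighing these, the forecaster expected a barrier below that of an unassisted hydrogen shift.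

Where would the hydrogen sit? The forecaster pictured H8 roughly midway between O8 and C2 at the saddle point, and it expected both of its bonds to be stretched there. The forecaster judged that the heavy atoms would have reorganised a good deal while the hydrogen was midway, so it expected a central transition state.

Now the geometry. At the start the optimised structures show O8-H8 at 0.97 Å at the reactant end of the path and C2-C4 at 1.57 Å. At the saddle point the bond that H8 leaves appears as O8-H8 at 1.33 Å at the transition state. The forecast of 1.25 Å for O8-H8 was 0.08 Å too short, which counts as a hit.

The bond that H8 makes comes next. The saddle point has C2-H8 at 1.59 Å, and the finished bond is C2-H8 at 1.11 Å at the product end of the path. On this distance, the blind forecast of 1.40 Å for C2-H8 at the transition state was 0.19 Å too short. The ring bond stands as C2-C4 at 1.97 Å.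

How high is the climb? As a convention, barriers are counted from the minimum at the reactant end of the path; unless something else is named they are given in electronic energy, in the gas phase, at ωB97M-V/def2-TZVP//B3LYP-D3(BJ)/def2-SVP. The calculation gives a barrier of 76.3 kcal/mol in electronic energy above the minimum at the reactant end of the path at ωB97M-V/def2-TZVP//B3LYP-D3(BJ)/def2-SVP in the gas phase. The blind forecast of 55.0 kcal/mol for the barrier in electronic energy above the minimum at the reactant end of the path at ωB97M-V/def2-TZVP//B3LYP-D3(BJ)/def2-SVP in the gas phase was 21.3 kcal/mol too low. For the step as a whole it finds a reaction energy of -3.2 kcal/mol in electronic energy between the minima at the two ends of the path at ωB97M-V/def2-TZVP//B3LYP-D3(BJ)/def2-SVP in the gas phase.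

How far have the bonds come at the top? A word on the measures: the bond orders are of Wiberg's kind, in the IAO basis and the charges are IAO charges, at B3LYP-D3(BJ)/def2-SVP. O8-H8 stands at 71% of its change in bond order at the transition state, and C2-C4 stands at 54% of its change in bond order. C2-H8 stands at 17% of its change in bond order. Along the whole route the path has a single stage, and on average the three forming and breaking bonds stand at 47% of their change in bond order at the transition state. As to the place of the saddle point, the blind forecast that the transition state would be central holds: the saddle point is central.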